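`O=C1CC[N+:4](=[CH2:9])[N-:6]1.C1COC(C[C:7]#[CH:5])O1`

Question: which bonds have to be made and broken between C9, C5, N6 and C7, and what do these atoms carry, in `O=C1CC[N+:4](=[CH2:9])[N-:6]1.C1COC(C[C:7]#[CH:5])O1>>O=C1CC[N:4]2[CH2:9][CH:5]=[C:7](CC3OCCO3)[N:6]12`? The step drawn here, read from left to right, is a 1,3-dipolar cycloaddition of an azomethine imine to an alkyne.

The two bonds to be made are C9-C5 and N6-C7. No atom leaves its partner in this step, and the drawing shows no bond lost outright. C9-N4, a double bond on the left, drops to a single bond. C5-C7, a triple bond on the left, drops to a double bond.

The azomethine imine `[CH2:9]=[N+:4]1CCC(=O)[N-:6]1` is built on a five-membered ring of two adjacent nitrogens, a carbonyl carbon and two methylene carbons. N6 lies in that ring, bears the formal negative charge and is bonded to the carbonyl carbon. N4, its neighbour, bears the formal positive charge and holds C9, a methylene end outside the ring.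

The alkyne `[CH:5]#[C:7]CC1OCCO1` has a five-membered ring of two oxygens and three carbons in its side chain. C5 is the terminal carbon and bears one hydrogen. C7 bears a methylene group, which links it to the ring carbon bonded to both oxygens.

The product `O=C1CC[N:4]2[CH2:9][CH:5]=[C:7](CC3OCCO3)[N:6]12` is a bicycle of two five-membered rings that share a nitrogen-nitrogen bond. The new ring runs from N4 through C9, C5 and C7 to N6. Its carbon-carbon double bond joins C5 and C7, and C9 is a methylene carbon between N4 and C5. Neither nitrogen bears a formal charge in the product.

Both levels are run on one set of geometries, from B3LYP-D3(BJ)/def2-SVP; the comparison is of electronic energies in the gas phase; reaction energies are differences between the separate, relaxed molecules of the two sides. At B3LYP-D3(BJ)/def2-SVP this step's reaction energy is -64.5 kcal/mol; at B3LYP-D3(BJ)/def2-TZVP it is -53.2 kcal/mol: the reaction energy shifts by +11.3 kcal/mol. Over 448 counted steps of this class, the shift has a median of +9.2 kcal/mol, eight of ten from +8.2 kcal/mol to +10.2 kcal/mol; this step, one of those counted, lies over that span. For a further step of this class, the class's rule gives that step's reaction energy at B3LYP-D3(BJ)/def2-TZVP as the one at B3LYP-D3(BJ)/def2-SVP plus 9.2 kcal/mol, allowing 1.0 kcal/mol, as far as that span reaches from the median; the margin tells how well the one level can stand in for the other in this class, not how accurate either is. Applied to this step, the rule turns -64.5 kcal/mol into -55.3 kcal/mol (plus 9.2 kcal/mol); at B3LYP-D3(BJ)/def2-TZVP the calculation gives -53.2 kcal/mol; the difference, 2.1 kcal/mol, is outside the margin; taken over unchanged, the value at B3LYP-D3(BJ)/def2-SVP would lie 11.3 kcal/mol from the one at B3LYP-D3(BJ)/def2-TZVP.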